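Here is the drawing on the board: `c1coc(-[c:3]2nc[cH:9][n:7][n:6]2)n1.c1coc(C[C:4]#[CH:8])n1>>c1coc(C[c:4]2[c:3](-c3ncco3)nc[cH:9][cH:8]2)n1.[N:6]#[N:7]`. We have two bonds to make, C9-C8 and C3-C4, and two to break, C9-N7 and N6-C3.

Let us read the structures slowly. On the left, the ring of the first molecule has six atoms, three of them nitrogen, with N6 and N7 side by side. C3 carries an oxazole ring and C9 carries a hydrogen. In the second molecule, C4 and C8 are the two alkyne carbons, joined by a triple bond. C4 bears a methylene group with the other oxazole ring on it, and C8 bears a hydrogen. On the right, N6 and N7 have left as dinitrogen. C3, C4, C8 and C9 all stand in a new six-membered ring, which still holds the third nitrogen, so the two oxazole groups end up on neighbouring carbons.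

The step drawn here, read from left to right, is a Diels-Alder reaction of a triazine or pyridazine with an alkyne in which dinitrogen leaves in the same kinetic step. From the saddle point the path followed at this level leads down to the aromatic ring and dinitrogen and passes the bicyclic adduct's geometry without stopping at a minimum.

The saddle point and the minima on both sides were optimised at B3LYP-D3(BJ)/def2-SVP. Every other level we discuss today is a single point on those geometries. So we have some open questions on the board. How high is the barrier at the level of the geometry? What is the reaction energy there? And how far do those numbers differ from level to level on these same structures?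

For all that comes, unless something else is named, an energy here is an electronic energy at B3LYP-D3(BJ)/def2-SVP in the gas phase and a barrier is counted from the separated molecules. Our starting number is a barrier that comes to 15.6 kcal/mol above the separated molecules, in electronic energy at B3LYP-D3(BJ)/def2-SVP in the gas phase. Between the two sides of the drawing, the calculation has a reaction energy of -103.9 kcal/mol between the separate, relaxed molecules of the two sides, in electronic energy at B3LYP-D3(BJ)/def2-SVP in the gas phase.

Now for the single points. The first one carries the same basis set as the geometry's own level. Here the calculation has a barrier that comes to 29.4 kcal/mol above the separated molecules, in electronic energy at B3LYP/def2-SVP//B3LYP-D3(BJ)/def2-SVP in the gas phase. For the two sides we get a reaction energy of -98.7 kcal/mol between the separate, relaxed molecules of the two sides, in electronic energy at B3LYP/def2-SVP//B3LYP-D3(BJ)/def2-SVP in the gas phase. From B3LYP-D3(BJ)/def2-SVP to B3LYP/def2-SVP//B3LYP-D3(BJ)/def2-SVP the barrier, counted from the separated molecules, rises by 13.8 kcal/mol; both barriers are in electronic energy in the gas phase.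

The next single point changes both the method and the basis set. This one yields a barrier that comes to 17.1 kcal/mol above the separated molecules, in electronic energy at PBE0-D3(BJ)/def2-TZVP//B3LYP-D3(BJ)/def2-SVP in the gas phase. Its counterpart for the whole reaction is a reaction energy of -103.0 kcal/mol between the separate, relaxed molecules of the two sides, in electronic energy at PBE0-D3(BJ)/def2-TZVP//B3LYP-D3(BJ)/def2-SVP in the gas phase. From B3LYP-D3(BJ)/def2-SVP to PBE0-D3(BJ)/def2-TZVP//B3LYP-D3(BJ)/def2-SVP the barrier, counted from the separated molecules, rises by 1.5 kcal/mol; both barriers are in electronic energy in the gas phase.

One more level remains on our list, again with its own method and its own basis set. On the same structures we find a barrier that comes to 21.3 kcal/mol above the separated molecules, in electronic energy at ωB97X-D/6-311+G(d,p)//B3LYP-D3(BJ)/def2-SVP in the gas phase. The two sides of the drawing are separated by a reaction energy of -104.7 kcal/mol between the separate, relaxed molecules of the two sides, in electronic energy at ωB97X-D/6-311+G(d,p)//B3LYP-D3(BJ)/def2-SVP in the gas phase. From B3LYP-D3(BJ)/def2-SVP to ωB97X-D/6-311+G(d,p)//B3LYP-D3(BJ)/def2-SVP the barrier, counted from the separated molecules, rises by 5.7 kcal/mol; both barriers are in electronic energy in the gas phase.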